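`Cl/[CH:3]=[CH:8]/[CH:4]=[CH2:7].C[C:2](C)=[CH:5]C(=O)C(F)(F)F`

Student: If a saddle point is one single structure, how can its barrier be quoted as several different numbers?

Tutor: Begin with the ring of six atoms in which the bonds change, C3, C8, C4, C7, C5 and C2, and read them off the reaction as drawn: `Cl/[CH:3]=[CH:8]/[CH:4]=[CH2:7].C[C:2](C)=[CH:5]C(=O)C(F)(F)F>>C[C:2]1(C)[C@@H:3](Cl)[CH:8]=[CH:4][CH2:7][C@@H:5]1C(=O)C(F)(F)F`. As drawn, from left to right, this step is a Diels-Alder reaction. One molecule brings the four carbons C3, C8, C4 and C7, with the chlorine on C3. The other brings C2, which carries two methyl groups, and C5, which carries the trifluoroacetyl group. Two bonds form, C7-C5 and C3-C2. C4-C8 rises to a double bond, while C7-C4, C8-C3 and C5-C2 each drop to a single bond. The transition state of this step is exo, with the carbonyl of the trifluoroacetyl group s-cis to the reacting C5-C2 double bond.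

Now your question can be split into smaller ones. How high is that saddle point? Above which starting point is its height counted? And what becomes of the number when the level changes while the structures stay put?

Before any energy, let me name the setting, unless another is named: electronic energy, ωB97M-V/def2-TZVP//B3LYP-D3(BJ)/def2-SVP, the gas phase, with a barrier measured from the separated molecules. On that footing the calculation gives a barrier of 21.2 kcal/mol at ωB97M-V/def2-TZVP//B3LYP-D3(BJ)/def2-SVP in the gas phase, in electronic energy, above the separated molecules.

The reactant end of the path is a starting point of its own, the minimum where the two partners sit in a complex. The same saddle point has a barrier of 24.6 kcal/mol at ωB97M-V/def2-TZVP//B3LYP-D3(BJ)/def2-SVP in the gas phase, in electronic energy, above the complex of the two partners. How far apart do the two zeros lie? Counted from the complex of the two partners the barrier in electronic energy at B3LYP-D3(BJ)/def2-SVP in the gas phase is 6.9 kcal/mol higher than counted from the separated molecules. Keep basis-set superposition in mind: with a double-zeta basis, partners that sit close use each other's basis functions, so the complex and the saddle point both come out a few kcal/mol too low relative to the separated molecules.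

Now keep the structures and change the level. What does each level give? One set of structures, the saddle point and the minima on both sides as optimised at B3LYP-D3(BJ)/def2-SVP, gives a barrier in electronic energy above the separated molecules in the gas phase of 13.5 kcal/mol at B3LYP-D3(BJ)/def2-SVP, 17.7 kcal/mol at M06-2X/6-311+G(d,p), 16.9 kcal/mol at M06-2X/6-31G(d) and 21.2 kcal/mol at ωB97M-V/def2-TZVP. Take the shifts one at a time, each for the same saddle point. To begin with, set against B3LYP-D3(BJ)/def2-SVP, M06-2X/6-311+G(d,p)//B3LYP-D3(BJ)/def2-SVP raises the barrier, counted from the separated molecules, by 4.2 kcal/mol; both barriers are in electronic energy in the gas phase. Next, set against B3LYP-D3(BJ)/def2-SVP, M06-2X/6-31G(d)//B3LYP-D3(BJ)/def2-SVP raises the barrier, counted from the separated molecules, by 3.4 kcal/mol; both barriers are in electronic energy in the gas phase.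

Last comes the medium around the molecules, in four cases. In the first case, going from the gas phase to a conductor-like polarizable continuum model of acetonitrile at B3LYP-D3(BJ)/def2-SVP, in electronic energy, raises the barrier, counted from the separated molecules, by 1.5 kcal/mol. In the second, going from the gas phase to the SMD (solvation model based on density) continuum model of acetonitrile at B3LYP-D3(BJ)/def2-SVP, in electronic energy, raises the barrier, counted from the separated molecules, by 1.6 kcal/mol. In the third, going from the gas phase to a conductor-like polarizable continuum model of toluene at B3LYP-D3(BJ)/def2-SVP, in electronic energy, moves the barrier, counted from the separated molecules, by 0.8 kcal/mol: the two values count as about the same. In the fourth, going from the gas phase to the SMD (solvation model based on density) continuum model of toluene at B3LYP-D3(BJ)/def2-SVP, in electronic energy, raises the barrier, counted from the separated molecules, by 1.5 kcal/mol.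

And where does the step lead, once past the saddle point? The step has a -26.2 kcal/mol reaction energy at B3LYP-D3(BJ)/def2-SVP in the gas phase, in electronic energy, between the minima at the two ends of the path. The step also has a -32.0 kcal/mol reaction energy at ωB97M-V/def2-TZVP//B3LYP-D3(BJ)/def2-SVP in the gas phase, in electronic energy, between the minima at the two ends of the path.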